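Student: Which bonds change in `CC(C)[C:8]#[N+:7][O-:5].C[C:1]([N+](=O)[O-])=[CH2:6]>>CC(C)[C:8]1=[N:7][O:5][CH2:6][C@@:1]1(C)[N+](=O)[O-]`, and how high is the barrier of this step?

Tutor: Start with the groups on the atoms that react. In the left-hand molecule an isopropyl group sits on C8, which is triply bonded to N7, and N7 carries O5. In the right-hand molecule C1 bears a methyl group and a nitro group, and C6, its partner in the double bond, is a methylene end with two hydrogens. As drawn, from left to right, this step is a 1,3-dipolar cycloaddition of a nitrile oxide to an alkene. The three atoms C8, N7 and O5 make up one reacting unit, with C8 and O5 as its ends, and the two carbons C1 and C6 make up the other. Two bonds form, C8-C1 and O5-C6. C1-C6 drops to a single bond. C8-N7, drawn triple on the left, is drawn double on the right. N7 carries a formal positive charge and O5 a formal negative charge on the left; the product shows neither. The product's new ring has five atoms: C8, N7, O5, C6 and C1. C1 is drawn there with a defined configuration.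

All barriers rest on electronic energies from B3LYP-D3(BJ)/def2-SVP; barriers are heights above the separated molecules; a solvent model enters by single points alone, on the geometries optimised in the gas phase. This step has a barrier of 5.4 kcal/mol in the gas phase and one of 8.4 kcal/mol in a conductor-like polarizable continuum model of acetonitrile; that makes a shift of +3.0 kcal/mol. Among the steps counted for the class, 1,540 in all, the barrier shifts by a median of +1.6 kcal/mol, in eight of ten steps by +0.8 kcal/mol to +3.0 kcal/mol; this step is one of the counted; it lies at the upper edge of that span. When a further step of the class is taken up, to get the barrier in the conductor-like model of acetonitrile, add 1.6 kcal/mol to the one in the gas phase; the margin that goes with the estimate is 1.4 kcal/mol, the farthest that the span runs from its median; the margin tells how well the one medium's barrier can stand in for the other's, nothing on the continuum model's accuracy; with 1.4 kcal/mol of margin on 1.6 kcal/mol, eight cases of ten share the sign of the shift, while its size runs from +0.8 kcal/mol to +3.0 kcal/mol. With this step's own numbers the rule reads 5.4 kcal/mol plus 1.6 kcal/mol, or 7.0 kcal/mol; computed in the conductor-like model of acetonitrile, the barrier is 8.4 kcal/mol, so that 1.4 kcal/mol lies between the two, inside the margin; without the 1.6 kcal/mol of the rule the gap is 3.0 kcal/mol.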